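In `COc1ccc([C:8]#[CH:3])cc1.C[S:9][OH:5]>>COc1ccc(/[CH:8]=[CH:3]/[S@:9](C)=[O:5])cc1`, two bonds have to be made, C8-H5 and C3-S9, and one has to be broken, O5-H5. The step drawn here, read from left to right, is a syn addition of a sulfenic acid to an alkyne over five centres, giving the vinyl sulfoxide. The alkyne, `[CH:3]#[C:8]c1ccc(OC)cc1`, is a benzene ring with a methoxy group on one carbon and, para to it, an ethynyl group whose inner carbon is C8 and whose terminal carbon is C3. C8 carries the ring, and C3 carries a hydrogen of its own. The second molecule, `C[S:9][OH:5]`, is the sulfenic acid: S9 bears a methyl group and is joined to O5, and O5 bears H5. The product, `COc1ccc(/[CH:8]=[CH:3]/[S@:9](C)=[O:5])cc1`, is a single molecule that holds the atoms of both. H5 has left O5 and stands on C8, and S9 is bound to C3. C8-C3, a triple bond in the alkyne, drops to a double bond. Across that double bond, the aryl ring on C8 and S9 on C3 are drawn trans, which places H5 and S9 on one side. The bond between sulfur and oxygen, drawn single in the acid, is drawn double in the product, where O5 carries no hydrogen. S9 is a stereocentre in the product, drawn as one configuration. The class is one in which two molecules become one; both reaction energies are taken between the separate, relaxed molecules of the two sides, the reactant side's energy being taken off the product side's; geometries, harmonic frequencies and energies are all computed at B3LYP-D3(BJ)/def2-SVP in the gas phase; each species counts as an ideal gas at 1 atm, 298.15 K. The electronic reaction energy of this step, -26.6 kcal/mol, becomes -11.5 kcal/mol in free energy: the correction amounts to +15.1 kcal/mol. Two molecules end as one, so free motion has turned into vibration: the entropy term alone comes to +12.9 kcal/mol; beside the entropy term stands +2.2 kcal/mol of zero-point energy and thermal enthalpy. Whatever the class, over 22,021 computed steps in which two molecules become one, the largest with 28 non-hydrogen atoms, the median of the corrections is +18.1 kcal/mol and four in five fall between +16.1 kcal/mol and +19.7 kcal/mol; a step of an unknown class can go by this: add 18.1 kcal/mol to its electronic reaction energy, give or take 2.0 kcal/mol. The margin is too narrow for some kinds of joining, though, whose correction is only about 15 kcal/mol. The 289 steps counted for this class have their median correction at +15.2 kcal/mol, and four in five of the corrections lie between +14.0 kcal/mol and +16.5 kcal/mol; this step lies inside that range. For a further step of the class: add 15.2 kcal/mol to its electronic reaction energy to obtain the one in free energy; margin 1.3 kcal/mol, that range's farthest reach from its median; both margins are on the correction between the two kinds of energy, neither on the level's own error. For this step the coarser estimate is -8.5 kcal/mol, the computed value -11.5 kcal/mol: 3.0 kcal/mol away, outside the coarser rule's margin of 2.0 kcal/mol. Worked with the class's median, -26.6 kcal/mol plus 15.2 kcal/mol comes to -11.4 kcal/mol, 0.1 kcal/mol from the computed -11.5 kcal/mol, inside the class's margin of 1.3 kcal/mol; the nearer estimate is the class's.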